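`C/[N:6]=[N+:9](\C)[N-:4]C1CC1.C1C[CH:5]=[CH:8]O1>>C[N:6]1[N:9](C)[N:4](C2CC2)[C@@H:5]2CCO[C@H:8]12`

`COC(=O)[N-:4]/[N+:9](C)=[N:6]/C.C1C[CH:5]=[CH:8]O1>>COC(=O)[N:4]1[N:9](C)[N:6](C)[C@@H:8]2OCC[C@H:5]12`

Each of the two reactions drawn here, read from left to right, is a 1,3-dipolar cycloaddition of an azimine to an alkene.

The cyclopropyl member and the methoxycarbonyl member share the same alkene, a dihydrofuran: a five-membered ring of four carbons and one oxygen, in which C8 of the double bond C8-C5 carries the ring oxygen and C5 carries a ring methylene. They also share a chain of three nitrogens, N6, N9 and N4, with N9 in the middle. N6 is double-bonded to N9 and bears a methyl group; N9 carries the formal positive charge and a further methyl group; N4 carries the formal negative charge. In each reaction two bonds form, N6-C8 and N4-C5, and no bond breaks as drawn. N6-N9 drops to a single bond, and C8-C5 drops to a single bond. The one group that is changed stands on N4, an atom that gains a bond: a cyclopropyl ring joined through one of its carbons in the cyclopropyl member, a methoxycarbonyl group joined through its carbonyl carbon in the methoxycarbonyl member. Each product is a neutral fused bicycle, in which a new five-membered ring of N6, N9, N4, C5 and C8 shares C5 and C8 with the oxygen ring.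

Either member's barrier starts from the separated molecules; the barriers are given at B3LYP-D3(BJ)/def2-SVP, in the gas phase, all of them; two barriers that lie 1.0 kcal/mol or less apart count as too close to call; the geometries come from B3LYP-D3(BJ)/def2-SVP for both kinds of energy, the harmonic frequencies from the same level; the free energies are for 298.15 K, each molecule taken as an ideal gas at 1 atm; at the saddle point the two molecules move as one: of two molecules' translation and rotation only one molecule's is left, and the free energy counts that loss where the electronic energy does not. The cyclopropyl member comes to a barrier of 13.0 kcal/mol in electronic energy, the methoxycarbonyl member to one of 2.5 kcal/mol; the methoxycarbonyl member's is the lower by 10.5 kcal/mol. In free energy the calculation gives 28.0 kcal/mol for the cyclopropyl member and 17.8 kcal/mol for the methoxycarbonyl member: the methoxycarbonyl member has the lower barrier, by 10.2 kcal/mol. Going from electronic energy to free energy, the barrier of the cyclopropyl member moves by +15.0 kcal/mol, that of the methoxycarbonyl member by +15.3 kcal/mol; taken as the methoxycarbonyl member's barrier less the cyclopropyl member's, the gap is -10.5 kcal/mol in electronic energy and -10.2 kcal/mol in free energy, a move of 0.3 kcal/mol. With 192 pairs of 165 reactions of this class counted, by size, the median move is 15.6 kcal/mol for a barrier and 0.5 kcal/mol for a gap, and eight gaps of ten move by 0.9 kcal/mol or less; 120 of the pairs have a gap that is called in electronic energy: in free energy the order is kept in 101 of these, turned round in none and too close to call in 19; this pair is one of those counted. As for a further pair of this class, carry the gap over from electronic energy to free energy unchanged and allow 0.9 kcal/mol, which covers eight cases of ten; against a gap's 0.5 kcal/mol, a barrier's own median move is 15.6 kcal/mol: twice as much or more; how true the harmonic treatment is lies outside these numbers. The gap of this pair moves by 0.3 kcal/mol, which lies within the 0.9 kcal/mol that covers eight cases of ten; and the order stands: the lower barrier is the methoxycarbonyl member's in electronic energy and in free energy.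

How often such an estimate holds was counted on some computed cases of the class; for further cases it may hold less often.

The electronic barriers are better taken from ωB97M-V/def2-TZVP, which on the same geometries gives 18.4 kcal/mol for the cyclopropyl member and 10.6 kcal/mol for the methoxycarbonyl member.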